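Notes to self on the furan plus enal cycloaddition, forecast against calculation.

On seeing the structures, the forecaster thought of a cycloaddition in which the five-membered oxygen ring supplies four carbons and the alkene of the aldehyde supplies two. The forecaster reasoned that the ring would be a reluctant partner, since it should have to give up some of its cyclic stabilisation as the two carbons next to oxygen pyramidalise. The forecaster argued that the cyano group would pull electron density out of the ring, and it reasoned that the aldehyde-bearing alkene would already be electron-poor. The forecaster concluded that the orbital matching should be mediocre. It also expected a cost in entropy for bringing two molecules into one cyclic arrangement, so the barrier was expected to be rather high.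

About the two new bonds, the forecaster expected them to be unequal. The forecaster reasoned that the methylene end of the alkene would carry the larger orbital coefficient, so its bond should be the shorter one. The forecaster thought that the aldehyde-bearing carbon would be partly stabilised by conjugation with the carbonyl group, so its bond should be the longer one. The forecaster argued that the cyano group would draw the reaction toward the ring carbon next to it. With such lengths and the ring's stabilisation partly lost, the forecaster judged that the transition state would lie between the extremes.

Now what stands in the drawing. The reaction is `N#C[c:8]1[cH:5][cH:1]o[cH:4]1.O=C[CH:3]=[CH2:7]>>N#C[C:8]1=[CH:5][C@H:1]2O[C@@H:4]1[CH2:7][C@@H:3]2C=O`, and partner A is `N#C[c:8]1[cH:5][cH:1]o[cH:4]1`, which bears C1, C4, C5 and C8, and partner B is `[CH2:7]=[CH:3]C=O`, which bears C3 and C7. C1 and C4 are the two ring carbons bonded to the ring oxygen, and C8 bears the cyano group. C3 bears the aldehyde group and C7 is the methylene end. C1-C3 forms and C4-C7 forms, which gives the oxygen-bridged bicycle `N#CC1=C[C@H]2O[C@@H]1C[C@@H]2C=O`. At the saddle point the reacting atoms make a ring of six, in the exo shape with the enal s-cis.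

Geometry comes next, bond by bond. The optimised saddle point has C1-C3 measuring 2.50 Å at the transition state. The forecast of 2.50 Å for C1-C3 was exactly right, which counts as a hit. The other new bond shows up as C4-C7 measuring 1.89 Å. For this bond, the forecast of 2.15 Å for C4-C7 was 0.26 Å too long. The vibration that carries the system over the top is a single imaginary frequency of 441i cm-1, and within it C4-C7 makes up 81% of the stretching of the two forming bonds in the imaginary mode.

One convention before any bond order: bond orders are Wiberg bond orders in the IAO basis and charges are IAO charges, at B3LYP-D3(BJ)/def2-SVP. The calculation finds a bond order of 0.23 for C1-C3 at the transition state and a bond order of 0.56 for C4-C7. Charge moves between the two molecules as well: partner A has given up 0.13 e of charge at the transition state. Counted as progress, C1-C3 has covered 25% of the way to its product bond order at the transition state, while C4-C7 has covered 58% of the way to its product bond order. In the mean, on average the two forming bonds stand at 42% of their change in bond order. On where the saddle point lies along the way, the blind forecast that the transition state would be central holds: the transition state is central.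

Energies close the notes, and their convention comes with them: energies are given in free energy (low modes after Grimme, 1 M) at ωB97M-V/def2-TZVP//B3LYP-D3(BJ)/def2-SVP in the gas phase, unless something else is named, and a barrier is counted from the separated molecules. Splitting the electronic part, bending the ring partner into shape costs an electronic distortion energy of partner A of 18.8 kcal/mol at B3LYP-D3(BJ)/def2-SVP in the gas phase. The enal needs an electronic distortion energy of partner B of 12.9 kcal/mol at B3LYP-D3(BJ)/def2-SVP in the gas phase. Against these stands an electronic interaction energy of -17.4 kcal/mol between the two distorted partners at the transition state at B3LYP-D3(BJ)/def2-SVP in the gas phase. The overall change is a reaction energy of 3.1 kcal/mol in free energy (low modes after Grimme, 1 M) between the separate, relaxed molecules of the two sides at ωB97M-V/def2-TZVP//B3LYP-D3(BJ)/def2-SVP in the gas phase. The climb itself comes out as a 32.8 kcal/mol barrier in free energy (low modes after Grimme, 1 M) above the separated molecules at ωB97M-V/def2-TZVP//B3LYP-D3(BJ)/def2-SVP in the gas phase. The blind forecast of 30.0 kcal/mol for the barrier in free energy (low modes after Grimme, 1 M) above the separated molecules at ωB97M-V/def2-TZVP//B3LYP-D3(BJ)/def2-SVP in the gas phase was 2.8 kcal/mol too low.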